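How high is the barrier of the step `CCS[C@@:3](C)([N@@H+:9](Cc1cncn1Cc1ccc(C#N)cc1)[C@H]1CCN(C(=O)c2ccccc2)C1=O)[O-:11].[nH:7]1[c:6](cccc1)=[O:1]>>[N:9]([C@@H]1C(=O)N(CC1)C(=O)c1ccccc1)(Cc1cncn1Cc1ccc(C#N)cc1)[C@:3](C)(SCC)[OH:11].c1c[c:6]([n:7]cc1)[OH:1]`, and how long are N9-H9 and N7-H7 at its transition state?

Seeing these structures, the forecaster thought of the separated charges, which should be very poorly stabilised in the gas phase. It reasoned that the alkoxide oxygen O11 should be an extremely strong base. It judged the ammonium at N9 a fairly strong acid, given its electron-poor lactam substituent and its imidazolylmethyl group. Neutralising both charges should release a great deal of energy, even after paying for the hydroxypyridine tautomer, which the forecaster mistook for the less favourable one; on its own in the gas phase it is slightly more stable than the pyridone. The forecaster concluded that the barrier should be mainly the cost of reaching an ordered, asynchronous arrangement, with no intrinsically hard transfer in it.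

The forecaster pictured the alkoxide as the driving partner, and it expected H7 to be far across toward O11 at the transition state, with N7-H7 strongly stretched. The pyridone should then develop anionic character on N7 and O1, and O1 should become basic enough to pull H9 off. It reasoned that N9-H9 should be only modestly stretched beyond a normal ammonium bond, since the contact of H9 with the carbonyl oxygen should be strong already.

In the reactants, O11 carries the negative charge, N9 carries the positive charge and H9, and the pyridone bears H7 on N7. In the products, O11 bears the former H7 and O1 bears the former H9. As drawn, two bonds form, O11-H7 and H9-O1, and two break, N9-H9 and N7-H7.

In kind, the step is a proton relay through 2-pyridone that turns a zwitterionic tetrahedral adduct into the neutral one. Both energies and geometries were taken from OrbMol v2 (a neural network potential). Values are gas-phase electronic energy, measured from the starting minimum; at the start of the path the molecules lie together as one complex.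

The calculation finds a 5.2 kcal/mol barrier; the blind forecast of 3.5 kcal/mol for the barrier turned out 1.7 kcal/mol too low. The step has a reaction energy that comes to -6.0 kcal/mol from one end of the path to the other, with the products still together as one complex. The barrier counts from a single arrangement and conformer of the partners, and a lower one is not ruled out.

Now the geometry, beginning with the new bonds. The product has an O11-H7 length of 1.00 Å at the end of the path and an H9-O1 distance of 0.98 Å at the product end. At the saddle point, H9-O1 at the transition state, 1.22 Å, is shorter than O11-H7, 1.46 Å.

The Wiberg bond orders were taken from GFN2-xTB. For the new bonds, the saddle point has O11-H7 with a bond order of 0.20 at the transition state and H9-O1 with a bond order of 0.43. For the breaking bonds, it has N9-H9 with a bond order of 0.43 and N7-H7 with a bond order of 0.69. Among the heavy atoms, the computed structure has C3-O11 with a bond order of 1.23, N9-C3 with a bond order of 0.85 and O1-C6 with a bond order of 1.33.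

The ammonium side comes next. The reactant has an N9-H9 length of 1.05 Å at the path's start. The saddle point has an N9-H9 distance of 1.30 Å at the saddle point, and the guess of 1.15 Å for N9-H9 ended up 0.15 Å too short.

The pyridone side remains. Its reactant form has an N7-H7 separation of 1.04 Å at the reactant end. The saddle point has an N7-H7 distance of 1.10 Å in the transition structure. The forecast of 1.40 Å for N7-H7 came out 0.30 Å too long. The potential aims to copy ωB97M-V with def2-TZVPD. A correction fitted to DFT on similar steps lowered the energy of the saddle point by three tenths of a kcal/mol. Zero-point energy is missing from the electronic energies, and a hydrogen moves in this step.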